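`CS(=O)(=O)[N:9]=[N+:6]=[N-:4].COB(OC)[C:2]#[CH:1]`

Notes to self, azide plus alkyne pair. Both reactions start from the same azide, `CS(=O)(=O)[N:9]=[N+:6]=[N-:4]`, and both are drawn the same way: N9, the nitrogen carrying the methylsulfonyl group, bonds to C1, the alkyne carbon carrying hydrogen, and N4, the nitrogen at the open end of the azide, bonds to C2. N6 stays between them and takes on no new partner. Two bonds form, N9-C1 and N4-C2. The products each have a five-membered ring: `COB(OC)[c:2]1[n:4][n:6][n:9](S(C)(=O)=O)[cH:1]1` and `CCO[c:2]1[n:4][n:6][n:9](S(C)(=O)=O)[cH:1]1`.

What changes is the group on C2: dimethoxyboryl in `COB(OC)[C:2]#[CH:1]`, ethoxy in `CCO[C:2]#[CH:1]`. One group is attached through boron, the other through oxygen. The change sits directly on a reacting atom: C2 takes on the new bond to N4, and its neighbour C1 takes on the new bond to N9. How high is the barrier with each group? Does the bond at the substituted carbon respond, or the one at its neighbour? What happens to the charges on C1, C2 and N4?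

Convention for these notes: unless the sentence names something else, read every energy as electronic energy at ωB97M-V/def2-TZVP on geometries from B3LYP-D3(BJ)/def2-SVP in the gas phase and every barrier as measured from the separated molecules. Swapping the group, from the dimethoxyboryl member to the ethoxy member the barrier in electronic energy above the separated molecules at ωB97M-V/def2-TZVP//B3LYP-D3(BJ)/def2-SVP in the gas phase goes up by 5.1 kcal/mol, from 17.4 kcal/mol to 22.5 kcal/mol.

Now the transition states, where bond orders are Wiberg bond orders in the IAO basis and charges are IAO charges, at B3LYP-D3(BJ)/def2-SVP. Start with N4-C2, on the carbon carrying the group: the two members are about the same in the N4-C2 distance and the charge on N9, all at the transition state. Then the bond at the neighbouring carbon: N9-C1 at the transition state of the ethoxy member, 2.17 Å, is longer than that bond at the transition state of the dimethoxyboryl member, 2.08 Å. Inside each member the two distances differ: N9-C1 at the transition state of the dimethoxyboryl member, 2.08 Å, is shorter than N4-C2, 2.25 Å, and N4-C2 at the transition state of the ethoxy member, 2.26 Å, is longer than N9-C1, 2.17 Å. How evenly do the two bonds change? N9-C1 and N4-C2 are about equally far along at the transition state of the dimethoxyboryl member, and N9-C1 and N4-C2 are about equally far along at the transition state of the ethoxy member. Where on the path do these saddle points sit? The transition state is early in both members. At the end of the step, the reaction energy in electronic energy between the separate, relaxed molecules of the two sides at ωB97M-V/def2-TZVP//B3LYP-D3(BJ)/def2-SVP in the gas phase for the ethoxy member, -73.3 kcal/mol, is lower than that for the dimethoxyboryl member, -63.6 kcal/mol.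

Back to the reacting atoms and their charges. On C2, the carbon carrying the group, the charge on C2 at the transition state of the dimethoxyboryl member, -0.17 e, is more negative than that at the transition state of the ethoxy member, 0.14 e. On N4, the nitrogen bonding to it, the charge on N4 at the transition state of the dimethoxyboryl member, -0.10 e, is more positive than that at the transition state of the ethoxy member, -0.14 e. On the neighbouring carbon, the charge on C1 at the transition state of the ethoxy member, -0.26 e, is more negative than that at the transition state of the dimethoxyboryl member, -0.14 e.

Does the charge on C1 go along with the barrier here?

In this pair the lower barrier in electronic energy above the separated molecules at ωB97M-V/def2-TZVP//B3LYP-D3(BJ)/def2-SVP in the gas phase goes with the less negative charge on C1 at the transition state.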